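In `O=c1o[cH:6][cH:8][cH:4][c:5]1Cl` the six-membered ring holds one oxygen atom and a carbonyl group. Chlorine sits on C5, which stands next to the carbonyl carbon, and C6 carries a hydrogen atom and is bonded to the ring oxygen. Between these two ring carbons lie C4 and C8, each with its hydrogen atom. In `c1csc([C:3]#[CH:1])c1` the triple bond joins C3, which bears the thienyl group, to C1, which bears hydrogen. The reaction as drawn joins the two molecules: `O=c1o[cH:6][cH:8][cH:4][c:5]1Cl.c1csc([C:3]#[CH:1])c1>>O=C1O[C@H:6]2[CH:8]=[CH:4][C@:5]1(Cl)[CH:1]=[C:3]2c1cccs1`. As drawn, from left to right, this step is a Diels-Alder reaction of a 2-pyrone with an alkyne. Two bonds form, C5-C1 and C6-C3. C4-C8 rises to a double bond, C1-C3 drops from a triple to a double bond, and C4-C5 and C6-C8 drop to single bonds. The carbonyl group and the ring oxygen stay in the product as drawn.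

How high is the barrier of this step? From which starting point is it counted, and how far does the number move when that starting point, the level of theory or the medium changes? A number needs its convention first. Barriers are counted from the separated molecules; unless something else is named they are given in electronic energy, in the gas phase, at ωB97M-V/def2-TZVP//B3LYP-D3(BJ)/def2-SVP. For the saddle point of this step, the calculation gives a barrier of 22.6 kcal/mol in electronic energy above the separated molecules at ωB97M-V/def2-TZVP//B3LYP-D3(BJ)/def2-SVP in the gas phase. The reactant end of the path is a minimum of its own, the complex of the two partners. The same saddle point also has a barrier of 29.2 kcal/mol in electronic energy above the complex of the two partners at ωB97M-V/def2-TZVP//B3LYP-D3(BJ)/def2-SVP in the gas phase. How far apart do the two zeros lie? Counted from the complex of the two partners the barrier in electronic energy at B3LYP-D3(BJ)/def2-SVP in the gas phase is 9.2 kcal/mol higher than counted from the separated molecules. One caution: in a basis of this size each partner borrows the other's basis functions once the two are close, which lowers the complex and the transition state by a few kcal/mol against the separated molecules (basis-set superposition).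

The next question is the level of theory: how far does one barrier move when the energy is taken anew on structures that stay fixed? On the geometries optimised at B3LYP-D3(BJ)/def2-SVP, the saddle point's and those of the minima on both sides, the barrier in electronic energy above the separated molecules in the gas phase comes to 18.2 kcal/mol at B3LYP-D3(BJ)/def2-SVP, 22.0 kcal/mol at B3LYP-D3(BJ)/def2-TZVP, 23.3 kcal/mol at M06-2X/def2-TZVP, 24.4 kcal/mol at ωB97X-D/6-311+G(d,p) and 22.6 kcal/mol at ωB97M-V/def2-TZVP. One comparison keeps the functional and enlarges the basis set: set against B3LYP-D3(BJ)/def2-SVP, B3LYP-D3(BJ)/def2-TZVP//B3LYP-D3(BJ)/def2-SVP raises the barrier, counted from the separated molecules, by 3.8 kcal/mol, both in electronic energy in the gas phase. Two comparisons change the functional as well: set against B3LYP-D3(BJ)/def2-SVP, M06-2X/def2-TZVP//B3LYP-D3(BJ)/def2-SVP raises the barrier, counted from the separated molecules, by 5.1 kcal/mol, both in electronic energy in the gas phase, and set against B3LYP-D3(BJ)/def2-SVP, ωB97X-D/6-311+G(d,p)//B3LYP-D3(BJ)/def2-SVP raises the barrier, counted from the separated molecules, by 6.2 kcal/mol, both in electronic energy in the gas phase.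

The medium comes last. Two continuum models of one solvent give a first pair: going from the gas phase to a conductor-like polarizable continuum model of acetonitrile at B3LYP-D3(BJ)/def2-SVP, in electronic energy, raises the barrier, counted from the separated molecules, by 2.0 kcal/mol, and going from the gas phase to the SMD (solvation model based on density) continuum model of acetonitrile at B3LYP-D3(BJ)/def2-SVP, in electronic energy, raises the barrier, counted from the separated molecules, by 1.8 kcal/mol. The second solvent gives another pair: going from the gas phase to a conductor-like polarizable continuum model of toluene at B3LYP-D3(BJ)/def2-SVP, in electronic energy, raises the barrier, counted from the separated molecules, by 1.1 kcal/mol, and going from the gas phase to the SMD (solvation model based on density) continuum model of toluene at B3LYP-D3(BJ)/def2-SVP, in electronic energy, raises the barrier, counted from the separated molecules, by 1.1 kcal/mol.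

The step shows a reaction energy in electronic energy between the minima at the two ends of the path at B3LYP-D3(BJ)/def2-SVP in the gas phase that comes to -26.7 kcal/mol. The step has a reaction energy in electronic energy between the minima at the two ends of the path at ωB97M-V/def2-TZVP//B3LYP-D3(BJ)/def2-SVP in the gas phase that comes to -31.9 kcal/mol.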